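Look at the reacting atoms in `[Cl:2][C:5][Cl:1].CC[C:8]#[CH:4]>>CC[C:8]1=[CH:4][C@:5]1([Cl:2])[Cl:1]`: C5 carries two chlorine atoms, Cl1 and Cl2, C8 carries an ethyl group, and C4 carries one hydrogen. The step drawn here, read from left to right, is an addition of a singlet carbene to an alkyne (a cyclopropene forms). What are the molecules on the two sides? On the left, `[Cl:2][C:5][Cl:1]` is dichlorocarbene, with C5 bonded to its two chlorines and to nothing else. Beside it, `[CH:4]#[C:8]CC` is a terminal alkyne, a butyne, in which C4 and C8 share the triple bond. On the right stands one molecule, `CC[C:8]1=[CH:4][C:5]1([Cl:2])[Cl:1]`, the cyclopropene. Which bonds are new? You can count two: C5-C4 and C5-C8 form. Which bonds are gone? None, as drawn. And what do you see between C4 and C8 on the product side? C4-C8 is drawn as a double bond there. The ring that closes has three members.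
All energies are electronic energies in the gas phase; reaction energies are differences between the separate, relaxed molecules of the two sides; only the level of the energy changes: the geometries are those of B3LYP-D3(BJ)/def2-SVP. From B3LYP/def2-SVP to B3LYP-D3(BJ)/def2-SVP this step's reaction energy goes from -67.1 kcal/mol to -72.4 kcal/mol: a shift of -5.3 kcal/mol. Among the 239 steps counted for this class, the shift has a median of -4.7 kcal/mol, eight of ten from -7.8 kcal/mol to -3.3 kcal/mol; among those counted, this step lies inside that span. Given a further step of the class, the class's rule gives its reaction energy at B3LYP-D3(BJ)/def2-SVP as the one at B3LYP/def2-SVP less 4.7 kcal/mol, allowing 3.1 kcal/mol, that span's farthest reach from its median; that margin is on the change of level alone. Worked on this step, -67.1 kcal/mol less 4.7 kcal/mol makes -71.8 kcal/mol, against -72.4 kcal/mol at B3LYP-D3(BJ)/def2-SVP, a gap of 0.6 kcal/mol, inside the margin.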